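Bonds to make and break, by label, in `CCO[C:3](C)(C)[C:9](=O)[N:7]=[N+:2]=[N-:6]>>CCO[C:3](C)(C)[N:7]=[C:9]=O.[N:2]#[N:6]`: C3-N7 forms, while C3-C9 and N7-N2 break. As drawn, from left to right, this step is a Curtius rearrangement.

Left side first: one molecule, `CCO[C:3](C)(C)[C:9](=O)[N:7]=[N+:2]=[N-:6]`, an acyl azide. The carbonyl carbon C9 has single bonds to C3 and to N7, plus its double bond to oxygen. C3 carries an ethoxy group and two methyl groups beside C9, and no hydrogen. N7 starts a chain of three nitrogens, N7, N2 and N6, drawn with a double bond between each neighbouring pair. Note the formal charges: plus on N2, minus on N6, and N7 neutral.

Right side: two molecules. `CCO[C:3](C)(C)[N:7]=[C:9]=O` is an isocyanate. Here C3 is bonded to N7, and C9 has lost its bond to C3. C9 now stands between N7 and the oxygen, with a double bond to each, and C9-N7 rises to a double bond. So N7 has swapped partners: N2 is gone and C3 has taken its place. The other molecule, `[N:2]#[N:6]`, is dinitrogen, made of N2 and N6 alone. Those two are drawn with a triple bond between them, and neither carries a formal charge on this side.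

Everything here is at B3LYP-D3(BJ)/def2-SVP in the gas phase, the geometries and harmonic frequencies too; a reaction energy here is the product side's energy less the reactant side's, taken between the separate, relaxed molecules of the two sides; throughout this class one molecule becomes two; each species counts as an ideal gas at 1 atm, 298.15 K. The electronic reaction energy of this step, -49.6 kcal/mol, becomes -62.1 kcal/mol in free energy: the correction amounts to -12.5 kcal/mol. By itself the entropy term is -11.0 kcal/mol: each of the two products has translation and rotation of its own, where the one reactant had a single share; beside the entropy term stands -1.5 kcal/mol of zero-point energy and thermal enthalpy. Over all 8,144 computed steps in which one molecule becomes two, whatever their class, none larger than 24 non-hydrogen atoms, the correction has a median of -15.1 kcal/mol, and four in five lie between -17.1 kcal/mol and -13.3 kcal/mol; so a step of no known class is estimated by its electronic reaction energy less 15.1 kcal/mol, with 2.0 kcal/mol as the margin. That margin comes from the steps counted, most of which lose a small molecule, and does not hold for every class: many steps that split a molecule take off about 18 kcal/mol. Among 224 counted steps of this class the median correction is -12.7 kcal/mol; -13.3 kcal/mol to -12.0 kcal/mol holds four in five; this step lies inside that range. The class's rule gives a further step's reaction energy in free energy as its electronic reaction energy less 12.7 kcal/mol, give or take 0.7 kcal/mol (how far that range reaches from its median); neither margin says how accurate a reaction energy is at this level: each measures the spread of the correction. Worked on this step, the rule by the count of molecules gives -64.7 kcal/mol; computed: -62.1 kcal/mol; 2.6 kcal/mol apart, outside the count's margin of 2.0 kcal/mol. With the class known, -49.6 kcal/mol less 12.7 kcal/mol comes to -62.3 kcal/mol, which leaves 0.2 kcal/mol to the computed -62.1 kcal/mol, inside the class's margin of 0.7 kcal/mol; here the class's rule comes nearer. For steps of this kind the more reliable ωB97M-V/def2-TZVP puts the electronic reaction energy about 9 kcal/mol lower than B3LYP-D3(BJ)/def2-SVP does, which would make it about -59 kcal/mol for this step.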